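`N/[N:6]=[C:5](\N)[O:1][C:7](=O)O`

What happens to the atoms in this step, and how high is its barrier?

Take the bonds to be made and broken: C7-N6 has to form and C7-O1 has to break in `N/[N:6]=[C:5](\N)[O:1][C:7](=O)O>>N[N:6]([C:7](=O)O)[C:5](N)=[O:1]`. What changes in this step is this: a carbon-nitrogen bond forms, a carbon-oxygen bond breaks, a carbon-oxygen single bond becomes a double bond and a carbon-nitrogen double bond becomes a single bond; the class of this step holds steps that start from one molecule, taken from two public data sets and computed anew, that share one pattern of such changes with it. Membership goes by the changing bonds and by which of them share an atom, not by what else the molecule bears; the largest member has 9 non-hydrogen atoms.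

Look at the reactant from C5 outward. C5 carries three neighbours: an amino group, N6 through a double bond, and O1 through a single bond. N6 bears a second amino group besides C5. O1 links C5 to C7, and C7 bears a doubly bonded oxygen and a hydroxyl group besides O1. In the reactant, N6 and C7 share no bond: they stand three bonds apart, by way of C5 and O1. The four reacting atoms are C7, O1, C5 and N6, and at the saddle point they form a ring of four atoms. C5-O1 rises to a double bond, and C5-N6 drops to a single bond. What is new in the product is the bond C7-N6: N6 now bears three neighbours, namely its amino group, C5 and C7, and O1 is a carbonyl oxygen on C5 alone.

Both barriers count from the minimum at the reactant end of the path, at B3LYP-D3(BJ)/def2-SVP in the gas phase, with geometries and harmonic frequencies of that level; in this class one molecule passes through the saddle point. No vibration is ever at rest; what all of them keep at absolute zero is the zero-point energy, and its change enters the barrier. -1.2 kcal/mol: that is the correction of this step, whose barrier is 19.0 kcal/mol in electronic energy and 17.8 kcal/mol with zero-point energy. 46 of this class's steps give a median correction of -2.1 kcal/mol; their middle four fifths span -3.1 kcal/mol to -1.1 kcal/mol; the step told here lies inside that range. A margin of 1.0 kcal/mol around the electronic barrier less 2.1 kcal/mol took in at least four in five of these steps: keep it for a further step. For this step the median correction gives 16.9 kcal/mol, the computed barrier 17.8 kcal/mol: a gap of 0.9 kcal/mol, inside the margin.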